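The bonds to be made and broken carry their labels in this drawing: `NC1C[CH:3](O)[CH:9]1[OH:8]>>NC(C[CH2:3]O)[CH:9]=[O:8]`. Steps of two public data sets, computed anew, with the same pattern of forming, breaking and order-changing bonds between the same elements make up its class. In this step C3-H8 forms, O8-H8 breaks, C3-C9 breaks, and C9-O8 rises to a double bond. The reactant is a neutral cyclobutane with three groups on neighbouring ring carbons: an amino group and two hydroxyl groups. Its ring has four carbons: C3, C9, the carbon that bears the amino group, and one methylene carbon. C9 stands between C3 and the amino-bearing carbon, and it holds one hydrogen and the hydroxyl oxygen O8, whose hydrogen is H8. C3 stands between C9 and the methylene carbon, and it holds one hydrogen and the second hydroxyl group. Every bond between heavy atoms in this molecule is drawn single, and no atom carries a formal charge. H8 leaves O8 and arrives on C3, the ring neighbour of C9. At the saddle point the reacting atoms C3, C9, O8 and H8 form a ring of four atoms. The amino group and the hydroxyl group on C3 stay as drawn, and the methylene carbon keeps its bonds. The product is an open chain of four carbons with the amino group on the carbon next to C9. C9 is now an aldehyde carbon with O8 as its carbonyl oxygen, and C3 is a methylene carbon that bears the former H8 and its hydroxyl group. Gas phase, electronic energies, barriers from the minimum at the reactant end of the path; the geometries come from B3LYP-D3(BJ)/def2-SVP. The barrier of this step: 75.6 kcal/mol at B3LYP/def2-SVP; 75.4 kcal/mol at B3LYP-D3(BJ)/def2-SVP; the move, -0.2 kcal/mol. Of its class 194 steps are computed alike: for them that move has a median of 0.0 kcal/mol, and eight of ten lie between -0.4 kcal/mol and +0.4 kcal/mol: this step lies inside that span. The class's median move, 0.0 kcal/mol, is small: what counts on a next step of this class computed alike is the allowance: the barrier at B3LYP/def2-SVP with the median added came within 0.4 kcal/mol of the barrier at B3LYP-D3(BJ)/def2-SVP in eight of ten or more of these steps. On this step itself 75.6 kcal/mol with the median added gives 75.6 kcal/mol, 0.2 kcal/mol from the 75.4 kcal/mol at B3LYP-D3(BJ)/def2-SVP: within that allowance; without the median added the miss is 0.2 kcal/mol; this step is one of the 194 steps counted.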